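The frontier orbital energies of the two molecules in `Fc1cc(F)cc([C:4]#[N+:2][CH2-:5])c1.[CH2:3]=[O:7]>>Fc1cc(F)cc([C:4]2=[N:2][CH2:5][O:7][CH2:3]2)c1` are the place to begin, and the molecules are these: partner A is `[CH2-:5][N+:2]#[C:4]c1cc(F)cc(F)c1`, which bears N2, C4 and C5, and partner B is `[CH2:3]=[O:7]`, which bears C3 and O7. For the first molecule the calculation places the HOMO of partner A at -5.8 eV at B3LYP-D3(BJ)/def2-SVP and the LUMO of partner A at -1.9 eV at B3LYP-D3(BJ)/def2-SVP. The second molecule brings the HOMO of partner B at -7.4 eV at B3LYP-D3(BJ)/def2-SVP and the LUMO of partner B at -1.3 eV at B3LYP-D3(BJ)/def2-SVP. Which pairing of a filled orbital with an empty one has the narrower gap? The gap from the HOMO of partner B to the LUMO of partner A at B3LYP-D3(BJ)/def2-SVP, 5.5 eV, is larger than the gap from the HOMO of partner A to the LUMO of partner B at B3LYP-D3(BJ)/def2-SVP, 4.5 eV.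

The step drawn here, read from left to right, is a 1,3-dipolar cycloaddition of a nitrile ylide to a carbonyl group.

The drawing of partner A shows a chain of three atoms: C4 is joined by a triple bond to N2, which carries a formal positive charge, and N2 is joined to C5, a methylene end with a formal negative charge. C4 also bears a benzene ring with two fluorine atoms. Partner B has only C3 and O7, joined by a double bond, and C3 bears two hydrogen atoms. Two bonds form, C4-C3 and C5-O7. No bond breaks. C3-O7 drops to a single bond, and C4-N2 drops to a double bond. The product contains a five-membered ring with one oxygen and one nitrogen atom. How long are the forming bonds at the saddle point, and how far has each one come? Where does that point lie between the two ends of the path?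

The transition state, with a single imaginary frequency of 192i cm-1, shows 2.16 Å for C4-C3 and 2.50 Å for C5-O7 at the transition state. The ring closes with C4-C3 at 1.52 Å at the product end of the path and C5-O7 at 1.43 Å. To gauge progress along the path, note that the bond orders are of Wiberg's kind, in the IAO basis and the charges are IAO charges, at B3LYP-D3(BJ)/def2-SVP. In this description, C4-C3 stands at 29% of its change in bond order at the transition state, and C5-O7 stands at 13% of its change in bond order. Inside the partners stand a bond order of 1.67 for C3-O7 and a bond order of 1.60 for C5-N2. Over the whole event, on average the two forming bonds stand at 21% of their change in bond order, and this is an early transition state.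

Which partner gives electrons at this point? Partner A has given up 0.25 e of charge at the transition state, and partner B has taken up 0.25 e of charge at the transition state.

The next questions concern energy. Unless the sentence names something else, read every energy as electronic energy at PBE0-D3(BJ)/def2-TZVP on geometries from B3LYP-D3(BJ)/def2-SVP in the gas phase and every barrier as measured from the separated molecules. What does it cost to bend each partner into shape? The electronic distortion energy of partner A at B3LYP-D3(BJ)/def2-SVP in the gas phase, 8.0 kcal/mol, is larger than that of partner B, 4.0 kcal/mol. Against this cost stands an electronic interaction energy of -16.4 kcal/mol between the two distorted partners at the transition state at B3LYP-D3(BJ)/def2-SVP in the gas phase.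

How high is the barrier? The step has a barrier of -5.3 kcal/mol at PBE0-D3(BJ)/def2-TZVP//B3LYP-D3(BJ)/def2-SVP in the gas phase, in electronic energy, above the separated molecules. Beside it stands a barrier of 0.5 kcal/mol at PBE0-D3(BJ)/def2-TZVP//B3LYP-D3(BJ)/def2-SVP in the gas phase, in electronic energy, above the complex of the two partners. The minus sign means that the saddle point lies below the separated molecules, which first bind to a complex 5.8 kcal/mol below them. Where does the step end? The calculation arrives at a reaction energy of -69.0 kcal/mol at PBE0-D3(BJ)/def2-TZVP//B3LYP-D3(BJ)/def2-SVP in the gas phase, in electronic energy, between the separate, relaxed molecules of the two sides.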